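`CC(=O)[N-:8][N+:7](C)=[CH2:6].C[CH:9]=[CH2:1]`

The bonds to make are C6-C9 and N8-C1, and you read them off this reaction: `CC(=O)[N-:8][N+:7](C)=[CH2:6].C[CH:9]=[CH2:1]>>CC(=O)[N:8]1[N:7](C)[CH2:6][C@@H:9](C)[CH2:1]1`. As drawn, from left to right, this step is a 1,3-dipolar cycloaddition of an azomethine imine to an alkene. What is the dipole made of? You have a chain of three atoms, C6, N7 and N8. C6 is a methylene end, double-bonded to N7. N7 carries the formal positive charge and a methyl group. N8 carries the formal negative charge and an acetyl group. And the alkene? It is propene, `[CH2:1]=[CH:9]C`: C1 is its methylene end, and C9 bears a methyl group and one hydrogen. Which end meets which? C6 of the dipole meets C9, the substituted carbon, and N8 meets C1, the unsubstituted one. What has to give way for that? C6-N7 drops to a single bond, and C9-C1 drops to a single bond. The saddle point of this step has the exo shape, with the methyl group on C9 as the reference group. The product, `CC(=O)[N:8]1[CH2:1][C@H:9](C)[CH2:6][N:7]1C`, holds a new five-membered ring of N8, N7, C6, C9 and C1, and both formal charges are gone; N8 now bears C1 beside its acetyl group, and C9 is a stereocentre. The two barriers told here count from the separated molecules; in this class two molecules meet at the saddle point; all at B3LYP-D3(BJ)/def2-SVP, geometries and harmonic frequencies too, as ideal gases at 298.15 K and 1 atm each. From electronic to Gibbs free energy a barrier adds three changes: zero-point energy, thermal enthalpy, and entropy times minus the temperature. +14.3 kcal/mol: that is the correction of this step, whose barrier is 7.8 kcal/mol in electronic energy and 22.1 kcal/mol in free energy. The entropy term alone comes to +13.4 kcal/mol: at the saddle point two molecules move as one unit, and free motion has turned into vibration. 101 of this class's steps give a median correction of +14.6 kcal/mol; their middle four fifths span +13.8 kcal/mol to +15.4 kcal/mol; the step told here lies inside that range. With 14.6 kcal/mol added, the electronic barrier met the barrier in free energy within 0.8 kcal/mol in at least four of five counted steps; the same serves for a further step of the class. The rule's answer for this step is 22.4 kcal/mol, the calculated barrier 22.1 kcal/mol; they part by 0.3 kcal/mol: inside the margin.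

How often such an estimate holds was counted on some computed cases of the class; for further cases it may hold less often.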